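Let us start with what the drawing shows. `[cH:4]1[cH:2][cH:7]o[cH:5]1` is a five-membered ring with one oxygen; C7 and C5 are the two carbons next to that oxygen, and C2 and C4 lie between them. In `O=[N+]([O-])/[CH:8]=[CH:1]/C1CC1` the double bond C8-C1 carries a nitro group on C8 and a cyclopropyl ring on C1. Across the arrow C7-C8 forms and C5-C1 forms. C7-C2 drops to a single bond, C4-C5 drops to a single bond and C8-C1 drops to a single bond, while C2-C4 rises to a double bond. The product `O=[N+]([O-])[C@H:8]1[C@H:1](C2CC2)[C@@H:5]2[CH:4]=[CH:2][C@H:7]1O2` keeps the oxygen as a bridge between C7 and C5. At the transition state the reacting atoms form a ring of six atoms, and the shape is exo.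

What would one say before any number? The forecaster reasoned that the nitro group pulls electron density out of the alkene, so that the alkene should pair well with the oxygen ring and the barrier should come down against a plain alkene. It thought the cyclopropyl group would act as a donor on C1 and would give part of that help back. For the reaction energy, the forecaster argued that the two new single bonds should pay, but that giving up the cyclic conjugation of the oxygen ring and building the bridge would cost. It expected the two substituents to matter scarcely at all there.

Now we need a convention for energies: what follows is electronic energy at ωB97M-V/def2-TZVP on geometries from B3LYP-D3(BJ)/def2-SVP in the gas phase wherever nothing else is named, with each barrier counted from the separated molecules. For our saddle point the calculation finds a barrier in electronic energy above the separated molecules at ωB97M-V/def2-TZVP//B3LYP-D3(BJ)/def2-SVP in the gas phase that comes to 20.4 kcal/mol. On the height of the climb, the blind forecast of 18.0 kcal/mol for the barrier in electronic energy above the separated molecules at ωB97M-V/def2-TZVP//B3LYP-D3(BJ)/def2-SVP in the gas phase was 2.4 kcal/mol too low. The product side comes with a reaction energy of -12.8 kcal/mol in electronic energy between the separate, relaxed molecules of the two sides at ωB97M-V/def2-TZVP//B3LYP-D3(BJ)/def2-SVP in the gas phase. The blind forecast of -15.0 kcal/mol for the reaction energy in electronic energy between the separate, relaxed molecules of the two sides at ωB97M-V/def2-TZVP//B3LYP-D3(BJ)/def2-SVP in the gas phase was 2.2 kcal/mol too low.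

That is one way of quoting this barrier, and we can keep the geometries and change the level. Side by side, the barrier in electronic energy above the separated molecules in the gas phase, always with the saddle point and the minima on both sides as optimised at B3LYP-D3(BJ)/def2-SVP, comes to 17.9 kcal/mol at B3LYP-D3(BJ)/def2-SVP, 16.7 kcal/mol at M06-2X/6-31G(d), 17.0 kcal/mol at PBE0-D3(BJ)/def2-TZVP, 22.7 kcal/mol at ωB97X-D/def2-TZVP and 20.4 kcal/mol at ωB97M-V/def2-TZVP. Let us take the shifts against the geometry's own level one at a time. To begin, in electronic energy in the gas phase, the change from B3LYP-D3(BJ)/def2-SVP to M06-2X/6-31G(d)//B3LYP-D3(BJ)/def2-SVP lowers the barrier, counted from the separated molecules, by 1.1 kcal/mol. Next, in electronic energy in the gas phase, the change from B3LYP-D3(BJ)/def2-SVP to PBE0-D3(BJ)/def2-TZVP//B3LYP-D3(BJ)/def2-SVP moves the barrier, counted from the separated molecules, by 0.8 kcal/mol, which counts as about the same. Then, in electronic energy in the gas phase, the change from B3LYP-D3(BJ)/def2-SVP to ωB97X-D/def2-TZVP//B3LYP-D3(BJ)/def2-SVP raises the barrier, counted from the separated molecules, by 4.8 kcal/mol.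

What remains on the board is the medium. With toluene, going from the gas phase to a conductor-like polarizable continuum model of toluene at B3LYP-D3(BJ)/def2-SVP, in electronic energy, moves the barrier, counted from the separated molecules, by 0.3 kcal/mol, which counts as about the same. In the other toluene model, going from the gas phase to the SMD (solvation model based on density) continuum model of toluene at B3LYP-D3(BJ)/def2-SVP, in electronic energy, moves the barrier, counted from the separated molecules, by 0.4 kcal/mol, which counts as about the same. With acetonitrile, going from the gas phase to a conductor-like polarizable continuum model of acetonitrile at B3LYP-D3(BJ)/def2-SVP, in electronic energy, moves the barrier, counted from the separated molecules, by 0.7 kcal/mol, which counts as about the same. And finally, going from the gas phase to the SMD (solvation model based on density) continuum model of acetonitrile at B3LYP-D3(BJ)/def2-SVP, in electronic energy, moves the barrier, counted from the separated molecules, by 0.5 kcal/mol, which counts as about the same.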